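In the reaction as drawn, `CC(C)O[C:5]1=[C:2](C)[C@H:4]2CC[C@@H:1]1[C:8]2=[O:7]>>CC(C)O[C:5]1=[CH:1]CC[CH:4]=[C:2]1C.[C-:8]#[O+:7]`, an isopropoxy group sits on C5 and a methyl group on C2, the two alkene carbons, while the carbonyl carbon C8 is bonded to the bridgeheads C1 and C4. The step drawn here, read from left to right, is a cheletropic loss of carbon monoxide from a cyclic ketone to a diene. The reactant `C[C:2]1=[C:5](OC(C)C)[C@@H:1]2CC[C@H:4]1[C:8]2=[O:7]` is a bridged bicyclic ketone: a six-membered ring of C1, C5, C2, C4 and two methylene carbons carries C8 as a one-atom bridge between C1 and C4, and O7 is double-bonded to C8. C5 is joined to C1, C2 is joined to C4, and C5-C2 is the one alkene bond of the reactant. C1 and C4 each bear one hydrogen and are stereocentres as drawn. C1-C8 breaks and C4-C8 breaks in the same step, which releases C8 and O7 as carbon monoxide, `[C-:8]#[O+:7]`, with C8-O7 drawn as a triple bond. C1-C5 rises to a double bond and C2-C4 rises to a double bond, while C5-C2 drops to a single bond. The organic product `C[C:2]1=[CH:4]CC[CH:1]=[C:5]1OC(C)C` has its two alkene bonds joined through C5-C2 and has no stereocentre. Every structure stays as optimised in the gas phase; a solvent model changes the energy alone; the zero of every barrier is the reactant at its lowest located minimum; the barriers told here are electronic energies, all at B3LYP-D3(BJ)/def2-SVP. This step has a barrier of 34.2 kcal/mol in the gas phase and one of 35.2 kcal/mol in a conductor-like polarizable continuum model of toluene, and the shift is +1.0 kcal/mol. Looking at all 453 counted steps of this class, the median shift of the barrier is +1.1 kcal/mol; eight of ten lie between +0.6 kcal/mol and +1.4 kcal/mol; this step belongs to those counted and lies within that span. Where a further step of this class comes in, the barrier in the conductor-like model of toluene is estimated as the one in the gas phase plus 1.1 kcal/mol; that estimate has a margin of 0.5 kcal/mol (so far does the span reach from its median); no error of a continuum model is in that margin, only the spread of the shift. This step's barrier by the rule is 34.2 kcal/mol plus 1.1 kcal/mol, which is 35.3 kcal/mol; the calculation in the conductor-like model of toluene gives 35.2 kcal/mol; the two lie 0.1 kcal/mol apart, inside the margin; had nothing been added, 1.0 kcal/mol would lie between the two.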